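`Oc1ccc(/[C:8]([CH:10]=[CH2:4])=[CH:1]/[CH:3]=[CH:6]\[CH3:7])cc1>>Oc1ccc([C:8](=[CH:10]/[CH3:4])/[CH:1]=[CH:3]\[CH:6]=[CH2:7])cc1`

`Fc1c(F)c(F)c(/[C:8]([CH:10]=[CH2:4])=[CH:1]/[CH:3]=[CH:6]\[CH3:7])c(F)c1F>>Fc1c(F)c(F)c([C:8](=[CH:10]/[CH3:4])/[CH:1]=[CH:3]\[CH:6]=[CH2:7])c(F)c1F`

The two reactions shown share their class: either one, taken from left to right as drawn, is a [1,7]-sigmatropic hydrogen shift.

Both the 4-hydroxyphenyl member and the pentafluorophenyl member are built on one open chain of seven carbons, in the order C4, C10, C8, C1, C3, C6, C7, with a six-membered aromatic ring attached at C8. On the left-hand side of each reaction, the chain ends in a methyl group at C7, with H7 as one of its hydrogens, and in a methylene end at C4. On the right-hand side, those two ends have swapped roles: C4 is now the methyl carbon holding the former H7, and C7 is the methylene end.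

The right-hand side has the new H7-C4 bond, and the H7-C7 bond is gone. C7-C6, C3-C1 and C8-C10 are drawn double on the right-hand side and single on the left-hand side. C6-C3, C1-C8 and C10-C4 are drawn double on the left-hand side and single on the right-hand side.

The one group changed between the members is the ring on C8. In the 4-hydroxyphenyl member it carries a hydroxyl group at the ring position opposite C8; in the pentafluorophenyl member, fluorine stands on all five free ring positions. On both sides of each reaction this group sits directly on C8, an atom whose bonds change. C8 holds no bond to H7 on either side: C10 stands between C8 and C4, and C1, C3 and C6 stand between C8 and C7.

The four numbers rest on the structures optimised in the gas phase; only the medium changes; the reaction energies stay electronic and at B3LYP-D3(BJ)/def2-SVP; two reaction energies within 1.0 kcal/mol of each other are too close to call; otherwise the more negative one is named as the lower; both reaction energies are defined alike: the difference between the reactant and the product, each at its lowest located minimum, with the left-hand side subtracted.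

The 4-hydroxyphenyl member has a reaction energy of 1.6 kcal/mol in the gas phase, the pentafluorophenyl member one of 2.3 kcal/mol: too close to call, the difference being 0.7 kcal/mol.

Taken in a conductor-like polarizable continuum model of acetonitrile, the reaction energy is 1.9 kcal/mol in the 4-hydroxyphenyl member's case and 3.3 kcal/mol in the pentafluorophenyl member's; the two differ by 1.4 kcal/mol, with the 4-hydroxyphenyl member the lower.

Subtracting the 4-hydroxyphenyl member's reaction energy from the pentafluorophenyl member's gives the energy of a formal exchange: the pentafluorophenyl member's reaction forwards, the 4-hydroxyphenyl member's backwards.

The step from the gas phase to the conductor-like model of acetonitrile changes the reaction energy of the 4-hydroxyphenyl member by +0.3 kcal/mol and that of the pentafluorophenyl member by +1.0 kcal/mol; the difference reads +0.7 kcal/mol in the gas phase and +1.4 kcal/mol in the conductor-like model of acetonitrile and so changes by 0.7 kcal/mol.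

In this class, where 140 pairs of 63 reactions are counted, this change of medium shifts a reaction energy by 0.2 kcal/mol and the difference within a pair by 0.2 kcal/mol, median sizes; in eight pairs out of ten the difference changes by at most 0.6 kcal/mol; a lower member can be named in the gas phase in 90 pairs: in the conductor-like model of acetonitrile the same member is lower in 87, the other in none, and the call is too close in 3; the pairs counted for the class include this pair.

If a further pair from the class is to be judged, take the difference in the conductor-like model of acetonitrile to be its value in the gas phase: within 0.6 kcal/mol of that value eight times out of ten; the ranking is kept in 87 of 90 ranked pairs; here the difference is no steadier than a single reaction energy, whose median shift is 0.2 kcal/mol against 0.2 kcal/mol; the counts compare one setting with the other and give no verdict on the continuum model.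

This pair's own difference changes by 0.7 kcal/mol between the two settings, outside the rule's 0.6 kcal/mol; in the gas phase no lower member can be named, while in the conductor-like model of acetonitrile the 4-hydroxyphenyl member lies lower.

How often such an estimate holds was counted on some computed cases of the class; for further cases it may hold less often.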